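`O=C(C(C)(C)C)c1c(C(C)(C)C)n[c:4]([O-:2])c(C#N)c1.[CH3:6][Br:5]`

How high is the barrier when O2 takes C6 away from Br5? I write the reaction down before anything else: `O=C(C(C)(C)C)c1c(C(C)(C)C)n[c:4]([O-:2])c(C#N)c1.[CH3:6][Br:5]>>CC(C(=O)c1cc(C#N)[c:4]([O:2][CH3:6])nc1C(C)(C)C)(C)C.[Br-:5]`.

The step is a halide displacement at carbon by an aryloxide.

Now I read the structures. O2 carries the negative charge and sits on C4. C4 is a ring carbon. One of its ring neighbours is the nitrogen. The other bears the cyano group. The ring also carries a tert-butyl group and, beside it, a ketone with a second tert-butyl group. C6 is a methyl carbon: three hydrogens and Br5 on it.

Now the changes. O2-C6 forms. C6-Br5 breaks. Br5 comes off as bromide, and the negative charge stands there in the product drawing. C4-O2 is drawn single on both sides. Only a number can speak for it.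

I have three questions. How long are the two reacting bonds at the transition state? How far has each changed in bonding? Which partner gives electrons?

Lengths come now. The saddle point has O2-C6 measuring 2.00 Å and C6-Br5 at 2.41 Å in the transition structure. Beside these I place C6-Br5 measuring 1.96 Å at the path's start and O2-C6 measuring 1.45 Å at the path's product end.

Now bonding. Here bond orders (Wiberg) and charges were computed with GFN2-xTB. The transition state carries O2-C6 with a bond order of 0.33 in the transition state and C6-Br5 with a bond order of 0.57. What of the bond from O2 to the ring? There I find C4-O2 with a bond order of 1.43.

Now the charge. The substrate has given up charge at the saddle point, and the bromomethane has taken up charge at the transition state.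

For the climb, gas-phase electronic energy is meant, measured from the complex of the two partners, unless said otherwise. Behind energies and geometries stands OrbMol v2 (a neural network potential). How high, then? I arrive at a barrier that comes to 15.7 kcal/mol. The barrier rests on a single initial conformer. The potential was fitted to ωB97M-V in def2-TZVPD.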